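Which bonds have to be made and broken in `C/[CH:3]=[CH:6]\[CH2:2][B:4](C)C>>C[C@H:3]([CH:6]=[CH2:2])[B:4](C)C`? B4-C3 forms and B4-C2 breaks. As drawn, from left to right, this step is a 1,3-borotropic shift of an allylboron compound.

Now read the reactant with me. What do you find on boron? B4 carries three carbon substituents: two methyl groups, which keep their bonds throughout, and the methylene carbon C2. No atom in this molecule has a formal charge, and no ring is drawn anywhere in it. Walk along the chain from boron and you come to C2, which bears two hydrogens, then to C6, which bears one hydrogen, then to C3, which bears one hydrogen and a methyl group. Where is the double bond? It joins C6 and C3, and as drawn it is a cis double bond: the methyl group on C3 and the methylene carbon C2 stand on the same side of it.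

What does the change at boron ask of the chain? C2-C6 rises to a double bond and C6-C3 drops to a single bond. Count the substituents on boron and you find three carbons on both sides of the arrow.

What is new in the product? C3 now bears boron, its methyl group, its hydrogen and C6, four different substituents, and it is a stereocentre, drawn with one defined configuration. The new double bond between C6 and C2 ends in a terminal methylene group at C2, and B4 has its two methyl groups beside the new bond to C3.

Geometries from B3LYP-D3(BJ)/def2-SVP; on them electronic energies in the gas phase, barriers from the reactant at its lowest located minimum. This step's barrier reads 13.1 kcal/mol at M06-2X/def2-TZVP and 14.7 kcal/mol at ωB97M-V/def2-TZVP, a move by +1.6 kcal/mol. In its class, 47 steps computed alike, the same change comes to +1.5 kcal/mol in the median and to between +1.2 kcal/mol and +1.7 kcal/mol in eight of ten: this step lies inside that span. The barrier at M06-2X/def2-TZVP with the class's median added came within 0.3 kcal/mol of the barrier at ωB97M-V/def2-TZVP in eight of ten or more of these steps: allow for as much on a next step of the class. For this step the sum is 14.6 kcal/mol and the barrier at ωB97M-V/def2-TZVP 14.7 kcal/mol: 0.1 kcal/mol apart, within the allowance.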